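The first thought on seeing the structures goes to the ring: `CC(=O)N(C)c1ccc(-[c:4]2[n:2][n:1][n:7](C)[n:8]2)o1>>CC(=O)N(C)c1ccc([C:4]#[N+:8][N-:7]C)o1.[N:2]#[N:1]`. On the left stands a five-membered ring of one carbon and four nitrogens, with C4, N2, N1, N7 and N8 in sequence around it. C4 bears a furan ring, and that furan bears, on its other carbon next to oxygen, an amide nitrogen with one methyl group and one acetyl group. N7 bears a methyl group. On the right stand dinitrogen, made of N1 and N2, and an open chain of C4, N8 and N7, with a formal positive charge on N8 and a formal negative charge on N7. The bonds C4-N2 and N7-N1 break. The drawing on the right shows C4-N8 and N1-N2 as triple bonds.

As drawn, from left to right, this step is a loss of dinitrogen from a 2,5-disubstituted tetrazole to a nitrile imine.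

The forecaster reasoned that the ring would have to give up its stabilisation before the triple bond of dinitrogen was complete. It argued that this cost would govern the barrier. The forecaster thought that conjugation with the furan ring would ease that cost by a small amount, and it thought the same of the methyl group on N7. The forecaster expected both breaking bonds to be long at the transition state. It reasoned that C4-N2 would stretch the more of the two, because its cleavage should release the more polarizable end. N7-N1 was expected to stretch slightly less. The forecaster reasoned that the gain from dinitrogen would roughly balance the loss of the ring and the creation of a charge-separated nitrile imine. It concluded that the transition state should lie central along the path.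

Each of these points can now be set against the calculation. What follows is enthalpy at ωB97M-V/def2-TZVP on geometries from B3LYP-D3(BJ)/def2-SVP in the gas phase wherever nothing else is named, with each barrier counted from the minimum at the reactant end of the path. The path has a single stage, and its saddle point has a single imaginary frequency of 434i cm-1. How high does that saddle point stand above the tetrazole? The climb comes out as a barrier of 47.3 kcal/mol in enthalpy above the minimum at the reactant end of the path at ωB97M-V/def2-TZVP//B3LYP-D3(BJ)/def2-SVP in the gas phase. The blind forecast of 40.0 kcal/mol for the barrier in enthalpy above the minimum at the reactant end of the path at ωB97M-V/def2-TZVP//B3LYP-D3(BJ)/def2-SVP in the gas phase lies 7.3 kcal/mol under the calculated value. Between the tetrazole and its two products stands a reaction energy of 20.2 kcal/mol in enthalpy between the minima at the two ends of the path at ωB97M-V/def2-TZVP//B3LYP-D3(BJ)/def2-SVP in the gas phase. At this level, the step lies further uphill in enthalpy than the rough balance that the forecaster expected.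

The geometry comes next. For the carbon-nitrogen bond that opens the ring, the optimised structures give a C4-N2 distance of 1.36 Å at the reactant end of the path and a C4-N2 distance of 1.80 Å at the transition state. The forecast of 2.10 Å for C4-N2 is 0.30 Å longer than the calculated value. On the nitrogen-nitrogen side of the ring, the corresponding pair is an N7-N1 distance of 1.33 Å at the reactant end of the path and an N7-N1 distance of 2.07 Å at the transition state. The forecast of 1.95 Å for N7-N1 is 0.12 Å shorter than the calculated value and counts as a hit. The forecast that C4-N2 would stretch the more of the two does not hold: N7-N1 has lengthened more at the transition state.

The electronic structure of the saddle point can be followed as well. Bond orders are Wiberg bond orders in the IAO basis and charges are IAO charges, at B3LYP-D3(BJ)/def2-SVP. The bond order of C4-N2 at the transition state, 0.55, is larger than that of N7-N1, 0.39. Within the chain of the nitrile imine, the computed structure carries a bond order of 1.79 for C4-N8 at the transition state and a bond order of 1.41 for N8-N7. The unit of the departing dinitrogen carries a bond order of 2.46 for N1-N2.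

How does charge sit on the ring atoms? For the carbon, the calculation places 0.16 e on C4 at the reactant end of the path and 0.08 e on C4 at the transition state. The nitrogen with the methyl group has 0.15 e on N7 at the reactant end of the path and -0.15 e on N7 at the transition state. In the dinitrogen unit, one atom has -0.10 e on N1 at the reactant end of the path and -0.06 e on N1 at the transition state. Its partner has -0.22 e on N2 at the reactant end of the path and -0.07 e on N2 at the transition state.

How far have the two breaking bonds come at the saddle point? C4-N2 stands at 59% of its change in bond order, and N7-N1 stands at 71% of its change in bond order. The two breaking bonds have made 65% of their change in bond order on average, with a synchronicity of 0.91 at the transition state. The motion across the saddle point has its own measure: of the stretching of the two breaking bonds in the imaginary mode, C4-N2 makes up 76%, and of the stretching of the two breaking bonds in the imaginary mode, N7-N1 makes up 24%. The blind forecast that the transition state would be central does not hold: the saddle point is late.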